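Look at the groups around the reacting atoms in the reaction as drawn: `C[Si:3](C)(C)[CH2:7][C:4](Oc1ccccc1)=[O:9]>>C[Si:3](C)(C)[O:9][C:4](Oc1ccccc1)=[CH2:7]`. The step drawn here, read from left to right, is a 1,3-shift of a silyl group from carbon to oxygen.

What do you have on the left? A phenyl ester of trimethylsilylacetic acid. Its silicon, Si3, carries three methyl groups, and its fourth bond goes to C7, a methylene carbon. C7 is bonded in turn to C4, the carbonyl carbon of the ester. C4 holds O9 by a double bond, and its remaining bond goes to the phenoxy oxygen, which links it to the benzene ring. And on the right? A ketene acetal: C4 bears two single-bonded oxygens, the phenoxy oxygen and O9, and C7 is a methylene end. Which bonds are new, and which are gone? Si3-O9 forms and Si3-C7 breaks: Si3 passes from C7 to O9 with its three methyl groups. What happens along the chain between those two atoms? C7-C4 rises to a double bond, and C4-O9 drops to a single bond. O9 now stands between C4 and Si3, a bridge of two single bonds.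

One set of geometries, optimised at B3LYP-D3(BJ)/def2-SVP, serves both levels; reaction energies are differences between the reactant and the product, each at its lowest located minimum; electronic energies in the gas phase are used throughout. The reaction energy of this step is 3.5 kcal/mol at B3LYP-D3(BJ)/def2-SVP, 1.9 kcal/mol at ωB97M-V/def2-TZVP: a shift of -1.6 kcal/mol. Within the class, over 203 counted steps, the median shift is -1.8 kcal/mol and eight of ten fall between -2.6 kcal/mol and -0.4 kcal/mol; this step is among those counted and lies inside that span. With a further step of this class in hand, take 1.8 kcal/mol off the value at B3LYP-D3(BJ)/def2-SVP, and the result estimates its reaction energy at ωB97M-V/def2-TZVP, allowing 1.4 kcal/mol, that span's farthest reach from its median; the margin is on the shift between the two levels alone, not on how accurate either level is. Worked on this step, 3.5 kcal/mol less 1.8 kcal/mol makes 1.7 kcal/mol; at ωB97M-V/def2-TZVP the calculation gives 1.9 kcal/mol, a gap of 0.2 kcal/mol, inside the margin.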